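I begin with the drawn structures.

`O[CH2:2][C:6]1OCc2c([CH:1]=1)c(C/C=C(\C)CO)c(OC)cc2.c1cccc2C([N:9](C(=O)c21)[O:7])=O>>C(=C/Cc1c2[CH:1]=[C:6](OCc2ccc1OC)[CH:2]O)(/C)CO.C1(=O)[N:9](C(c2ccccc21)=O)[OH:7]`

I read the left side. The reacting pair is the substrate and the phthalimide oxyl. C2 carries a hydroxyl group and H2, and C2 is bonded to C6. C6 carries the ring oxygen and a double bond to C1. O7 sits on N9 and is the radical centre as drawn. Now the right side. The former H2 sits on O7, and C2 is the radical centre. So the C2-H2 bond breaks, and H2-O7 is the new bond. I commit to that reading.

As drawn, the step is a hydrogen atom transfer to the phthalimide N-oxyl radical.

Now I retell the forecast. The forecaster had the drawings, the bonds that change, the method and what was asked, but no number. The forecaster reasoned that the C2-H2 bond would be unusually weak. It thought the hydroxyl lone pair on C2 would stabilise the new radical. It expected the spin to spread allylically onto C1 and into the fused aromatic ring. The forecaster argued that an electrophilic oxyl attacking an electron-rich carbon would gain some charge-transfer stabilisation at the transition state. It concluded that these points would ease the abstraction. The forecaster also reasoned that oxygen radicals of this family would face a real barrier, since the new delocalisation would be only partly developed at the transition state. It expected the C2-H2 bond to be only modestly stretched there, with H2-O7 a little longer than C2-H2. The forecaster judged that free energy corrections would add a little to the electronic barrier.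

I turn to the calculation now. From here on, barriers are counted from the complex of both partners, as gas-phase free energy (low modes treated after Grimme, 1 atm and 298 K). Behind geometries and energies stands OrbMol v2, a neural network potential. The potential was built to copy ωB97M-V/def2-TZVPD. A small network taught on like steps at the potential's target DFT level corrected the electronic energies.

I take the height of the step. The calculation places a 17.2 kcal/mol barrier on this step. The blind forecast of 10.0 kcal/mol for the barrier lies 7.2 kcal/mol under the calculated value. The start is one located arrangement of the partners, in one conformer, which need not be the lowest.

I note the balance of the two sides. Next comes an energy change of 0.5 kcal/mol from one end of the path to the other, the products lying together as one complex.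

I move on to the geometry. I want the bonds beside the reacting centre settled, and I take them one at a time. On the substrate side I read a C6-C2 distance of 1.50 Å at the path's reactant end, a C6-C2 distance of 1.45 Å in the transition state and a C6-C2 distance of 1.38 Å at the product end. The double bond of the substrate gives C1-C6 at 1.34 Å at the path's reactant end, a C1-C6 distance of 1.36 Å at the transition state and a C1-C6 distance of 1.39 Å at the product end. On the oxyl side I read an N9-O7 distance of 1.25 Å at the reactant end, an N9-O7 distance of 1.32 Å in the transition state and an N9-O7 distance of 1.36 Å at the end of the path.

That leaves the two bonds that carry H2. I take the breaking one now. The substrate starts this bond with a C2-H2 separation of 1.09 Å at the reactant end. The saddle point shows C2-H2 of length 1.29 Å. The guess of 1.25 Å for C2-H2 is 0.04 Å shorter than the calculated value.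

I finish with the forming bond. The hydroxy imide has H2-O7 of length 0.98 Å at the path's product end. The saddle point shows H2-O7 of length 1.30 Å. The guess of 1.30 Å for H2-O7 is exactly the calculated value. A hydrogen bond that is not drawn joins a hydroxyl hydrogen that stays on its atom to a carbonyl oxygen (two bonds from N9) at the transition state and at the end. The correction enters the electronic energy only, and the thermal terms are the potential's own.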